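`C1C(NC[C@H](O)[c:1]2ccc([c:6]([cH:2]2)N(S(=O)(=O)C)C)O)CCN(c2ccc(C(=O)O)cc2)C1.[CH3:3]`

How high is the barrier of this step, and how far apart are C2 and C3 at its transition state: `C1C(NC[C@H](O)[c:1]2ccc([c:6]([cH:2]2)N(S(=O)(=O)C)C)O)CCN(c2ccc(C(=O)O)cc2)C1.[CH3:3]>>C1CC(NC[C@H](O)[C:1]2[C@@H:2]([C:6](C(=CC=2)O)N(C)S(C)(=O)=O)[CH3:3])CCN1c1ccc(C(O)=O)cc1`?

Let us go through it patiently, from the structures. On seeing them, the forecaster thought of the methyl radical attacking the ring carbon C2 to give a cyclohexadienyl radical.

The step is an addition of a small carbon radical to a ring carbon of a six-membered aromatic ring.

Read the drawing with care. C2 carries a hydrogen and is bonded to C1 and C6. C1 bears the side chain with the hydroxyl group, and C6 bears the sulfonamide nitrogen. C2-C3 forms. C6-C2 becomes single, and C2-C1 falls to a single bond.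

The forecaster reasoned that the new carbon-carbon bond would more than repay the loss of the aromatic ring. It judged the methyl radical to be nearly neutral in polarity, and it reasoned that ring electronics would matter only weakly. The forecaster assumed the barrier for addition to an unsubstituted ring as its base. It pictured the unpaired electron spreading over C1, C6 and the ring carbon para to C2. Both substituents should then stabilise the radical a little. The forecaster argued that the sulfonyl group would weaken the donation from the nitrogen. Attack between two neighbouring groups should cost a small penalty, and the forecaster reasoned that this would roughly cancel the electronic gain. It expected the forming bond to be long at the transition state, as in radical additions to arenes.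

Now to the calculation. Counting starts at the isolated molecules, with gas-phase electronic energy.

The neural network potential OrbMol v2 yielded both energies and geometries.

For the step as a whole, the calculation places a -17.7 kcal/mol reaction energy, between the isolated, relaxed molecules of the two sides. The student's main question has its answer in a 7.7 kcal/mol barrier. The blind forecast of 8.0 kcal/mol for the barrier lies 0.3 kcal/mol over the calculated value. The barrier comes from one initial conformer.

Next, take the two ring bonds at C2. The computation yields C6-C2 at 1.39 Å at the reactant end of the path, with a C2-C1 separation of 1.38 Å at the path's reactant end. The optimised structures also give C6-C2 measuring 1.50 Å at the path's product end, with C2-C1 at 1.50 Å at the path's product end and C2-C3 at 1.55 Å at the end of the path.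

Then comes C6-C2 at 1.41 Å at the saddle point, with a C2-C1 distance of 1.41 Å in the transition structure. The same structure has a C2-C3 separation of 2.18 Å in the transition state. The guess of 2.29 Å for C2-C3 is 0.11 Å longer than the calculated value. The potential imitates ωB97M-V with def2-TZVPD. To agree with DFT on steps of this kind, the energy of the separated reactants was raised by four tenths of a kcal/mol.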